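`COC[C:6]#[N+:4][N-:8]C.c1csc([CH:2]=[O:1])c1`

The ring of atoms in which the bonds change at the saddle point has five members, C6, N4, N8, C2 and O1, in the reaction `COC[C:6]#[N+:4][N-:8]C.c1csc([CH:2]=[O:1])c1>>COC[C:6]1=[N:4][N:8](C)[C@H:2](c2cccs2)[O:1]1`. The step drawn here, read from left to right, is a 1,3-dipolar cycloaddition of a nitrile imine to a carbonyl group. The nitrile imine `C[N-:8][N+:4]#[C:6]COC` is drawn with C6 triply bonded to N4, which carries the positive formal charge, and N4 singly bonded to N8, which carries the negative formal charge. C6 bears a methoxymethyl group and N8 a methyl group. The carbonyl partner `[O:1]=[CH:2]c1cccs1` is an aldehyde: C2 is double-bonded to O1 and bears one hydrogen and a thiophene ring, attached through the ring carbon next to sulfur. Two bonds form: C6-O1 joins the carbon end of the nitrile imine to the carbonyl oxygen, and N8-C2 joins its methylated nitrogen to the carbonyl carbon. O1-C2 drops to a single bond. New in the product `COC[C:6]1=[N:4][N:8](C)[C@H:2](c2cccs2)[O:1]1` is a five-membered ring, uncharged as drawn, in which C6-N4 is a double bond and C2 is a stereocentre bearing hydrogen, the thiophene ring, O1 and N8. The class here is one where two molecules meet at the saddle point; the barriers stand above the separated molecules, and B3LYP-D3(BJ)/def2-SVP, gas phase, supplied energies, geometries and harmonic frequencies. To the electronic barrier is added the change in zero-point energy, the energy that a molecule's vibrations keep even at absolute zero. The electronic barrier of this step, 2.2 kcal/mol, becomes 3.2 kcal/mol with zero-point energy: the correction amounts to +1.0 kcal/mol. The corrections of 60 counted steps of the class have a median of +1.3 kcal/mol; four fifths lie from +0.7 kcal/mol to +1.8 kcal/mol; the step told here lies inside that range. On a further step of the class add 1.3 kcal/mol to the electronic barrier and keep a margin of 0.6 kcal/mol: that held in at least four of five counted steps. Checked on this step itself: 3.5 kcal/mol from the rule, 3.2 kcal/mol from the calculation, a distance of 0.3 kcal/mol, inside the margin.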